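Bonds to make and break in `O=C1CC[N+:3](=[CH2:4])[N-:6]1.CCC[CH:9]=[CH2:1]>>CCC[C@H:9]1[CH2:4][N:3]2CCC(=O)[N:6]2[CH2:1]1`: C4-C9 and N6-C1 are the two that form. C4-N3 drops to a single bond, and C9-C1 drops to a single bond.

Label check for later. C4 is the methylene carbon double-bonded to N3, and N3 carries the formal plus charge. N6 is the ring nitrogen with the formal minus charge, bonded to N3 and to the carbonyl carbon. On the alkene, C9 carries the propyl group and C1 is the methylene end. So the new C4-C9 bond ties the methylene carbon to the propyl-bearing carbon, and the new N6-C1 bond ties the ring nitrogen to the alkene's methylene end. The drawn product carries no formal charges, and it has two five-membered rings sharing the nitrogen-nitrogen bond.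

As drawn, from left to right, this step is a 1,3-dipolar cycloaddition of an azomethine imine to an alkene.

The transition state is endo, with propyl as the reference group.

Open questions for this saddle point: how high is the barrier? Is that a single number, or does it move with the level of theory on unchanged geometries? And where does the step end up?

Convention for these notes: the level is ωB97M-V/def2-TZVP//B3LYP-D3(BJ)/def2-SVP in the gas phase, the energies are given in electronic energy and a barrier is counted from the separated molecules, unless something else is named. On that footing, the calculation gives an 11.9 kcal/mol barrier above the separated molecules, in electronic energy at ωB97M-V/def2-TZVP//B3LYP-D3(BJ)/def2-SVP in the gas phase.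

Now the same structures, other levels. One set of structures, the saddle point and the minima on both sides as optimised at B3LYP-D3(BJ)/def2-SVP, gives a barrier in electronic energy above the separated molecules in the gas phase of 7.2 kcal/mol at B3LYP-D3(BJ)/def2-SVP, 6.7 kcal/mol at B3LYP-D3(BJ)/6-31G(d), 12.9 kcal/mol at M06-2X/def2-TZVP, 5.6 kcal/mol at PBE0-D3(BJ)/def2-SVP and 11.9 kcal/mol at ωB97M-V/def2-TZVP.

Next, each level set against the one that produced the geometries. Taking them in turn, from B3LYP-D3(BJ)/def2-SVP to B3LYP-D3(BJ)/6-31G(d)//B3LYP-D3(BJ)/def2-SVP the barrier, counted from the separated molecules, moves by 0.5 kcal/mol: the two values count as about the same; both barriers are in electronic energy in the gas phase. Next on my list, from B3LYP-D3(BJ)/def2-SVP to M06-2X/def2-TZVP//B3LYP-D3(BJ)/def2-SVP the barrier, counted from the separated molecules, rises by 5.7 kcal/mol; both barriers are in electronic energy in the gas phase. For the remaining functional, from B3LYP-D3(BJ)/def2-SVP to PBE0-D3(BJ)/def2-SVP//B3LYP-D3(BJ)/def2-SVP the barrier, counted from the separated molecules, falls by 1.6 kcal/mol; both barriers are in electronic energy in the gas phase.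

Last question, where the step leads. The step has a reaction energy of -35.2 kcal/mol between the minima at the two ends of the path, in electronic energy at B3LYP-D3(BJ)/def2-SVP in the gas phase. The path has a reaction energy of -38.7 kcal/mol between the minima at the two ends of the path, in electronic energy at ωB97M-V/def2-TZVP//B3LYP-D3(BJ)/def2-SVP in the gas phase.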